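Notes to self on the hydrogen shift in `C[C@H:1]1C[N:8]=[CH:9]O1`, going to `CC1=[O+][CH-]NC1`.

Start with what the drawing shows. The reactant is a five-membered ring. C1 carries a methyl group and the hydrogen H1, and its ring neighbours are the ring oxygen and a methylene carbon. That methylene is bonded to N8, N8 is double-bonded to C9, and C9 is bonded to the ring oxygen. In the product C1 is drawn with a double bond to a positively charged oxygen, C9 carries a negative formal charge and is now singly bonded to N8, and N8 holds the former H1. Two bonds to H1 change as drawn: C1-H1 breaks and N8-H1 forms. The reacting atoms make a ring of four at the transition state: C1, the methylene carbon, N8 and H1.

What would one guess from that alone? The forecaster reasoned that a hydrogen crossing a four-membered arrangement would have a strongly bent transfer with poor overlap. It thought that such a shift should be expensive when no second molecule relays the hydrogen. The forecaster argued that the charge-separated product should lie high above the reactant, so it expected a costly climb. On the same reasoning the forecaster expected a transition state that looks like the product. The forecaster reasoned that the carbon would be reluctant to release the hydrogen and that the nitrogen would accept it readily. It therefore expected the stretch of the carbon-hydrogen bond to open the event and expected the nitrogen-hydrogen bond to catch up near the top. It pictured a single saddle and expected no intermediate plateau.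

Conventions before any number: barriers are counted from the minimum at the reactant end of the path; unless something else is named they are given in electronic energy, in the gas phase, at B3LYP-D3(BJ)/def2-SVP. Also, the bond orders are of Wiberg's kind, in the IAO basis.

Now walk the path from the reactant end. What to look at near the start of the bond-changing stretch is where H1 stands between its two partners, and what has been paid by then. The calculation gives this position: 3% into the stretch of the path in which the bonds change, the electronic energy at B3LYP-D3(BJ)/def2-SVP in the gas phase stands at 33.3 kcal/mol above the minimum at the reactant end of the path; N8-H1 is 1.91 Å long (bond order 0.04), C1-H1 is 1.17 Å long (0.87).

Next place to look is the region near the top, again at H1 and its two distances. There, 51% into that stretch the energy stands at 80.8 kcal/mol; N8-H1 is 1.34 Å long (bond order 0.46), C1-H1 is 1.66 Å long (0.42).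

Where is the saddle itself? In the calculation, the transition state comes at 55% of the stretch of the path in which the bonds change. On the position: the blind forecast that the transition state would be late holds: judged by how far the bond changes have come, the transition state is late.

How high is it? The calculation gives a barrier of 81.1 kcal/mol in electronic energy above the minimum at the reactant end of the path at B3LYP-D3(BJ)/def2-SVP in the gas phase. A single point on the same geometry gives a barrier of 83.8 kcal/mol in electronic energy above the minimum at the reactant end of the path at ωB97M-V/def2-TZVP//B3LYP-D3(BJ)/def2-SVP in the gas phase. On the height: the blind forecast of 72.0 kcal/mol for the barrier in electronic energy above the minimum at the reactant end of the path at B3LYP-D3(BJ)/def2-SVP in the gas phase came out 9.1 kcal/mol too low.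

Do the two bonds to H1 change one after the other? For the breaking bond, C1-H1 reaches half of its change at 47% of the stretch of the path in which the bonds change. For the forming bond, N8-H1 reaches half of its change at 50% of that stretch. On the sequence: the blind forecast that C1-H1 would change before N8-H1 along the path stays open: the calculation does not settle it.

On the shape of the path: the forecast that the path would run in one stage holds: the path has a single stage.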